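`CC(C)/[CH:3]=[S+:4]/[O-:9].CNC(=O)[CH:7]=[CH2:2]`

To make: C3-C2 and O9-C7, in `CC(C)/[CH:3]=[S+:4]/[O-:9].CNC(=O)[CH:7]=[CH2:2]>>CNC(=O)[C@@H:7]1[O:9][S:4][C@H:3](C(C)C)[CH2:2]1`. Nothing breaks outright here: C3-S4 and C2-C7 each drop to a single bond. S4-O9 is drawn as a single bond on both sides. As drawn, from left to right, this step is a 1,3-dipolar cycloaddition of a sulfine (a thiocarbonyl oxide) to an alkene.

Take the left partner, `CC(C)/[CH:3]=[S+:4]/[O-:9]`. C3 carries one hydrogen and an isopropyl group and is double-bonded to S4. S4 holds the formal plus charge and is joined to O9, which holds the formal minus charge. O9 is a terminal oxygen with nothing else on it. The three atoms make an open chain, with C3 and O9 at its two ends, and those two ends are the atoms that take up the new bonds.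

The other partner, `[CH2:2]=[CH:7]C(=O)NC`, is an acrylamide. C2 is a terminal methylene, double-bonded to C7. C7 carries one hydrogen and the carbonyl carbon of an amide group, whose nitrogen bears one methyl group and one hydrogen. The pairing of ends is fixed by the drawing: C3 bonds to the methylene carbon C2, and O9 bonds to C7, the carbon with the amide group on it. The amide group and the isopropyl group come through the step untouched.

The product, `CNC(=O)[C@H:7]1[CH2:2][C@@H:3](C(C)C)[S:4][O:9]1`, is a neutral five-membered ring of one oxygen, one sulfur and three carbons, with the formal charges gone. S4 now has single bonds to C3 and O9, C2 is a ring methylene, and C3 and C7 are stereocentres as drawn, bearing the isopropyl group and the amide group.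

Counted from the separated molecules: electronic energies, gas phase, geometries from B3LYP-D3(BJ)/def2-SVP throughout. Between B3LYP/def2-SVP and B3LYP-D3(BJ)/def2-SVP this step's barrier moves by -9.8 kcal/mol: from 12.3 kcal/mol to 2.5 kcal/mol. Of its class 435 steps are computed alike: for them that move has a median of -10.3 kcal/mol, and eight of ten lie between -12.5 kcal/mol and -8.1 kcal/mol: this step lies inside that span. A next step of this class computed alike: its barrier at B3LYP/def2-SVP plus the class's median, give or take 2.2 kcal/mol, is what to expect at B3LYP-D3(BJ)/def2-SVP: it held in eight of ten or more of these steps. On this step itself 12.3 kcal/mol with the median added gives 2.0 kcal/mol, 0.5 kcal/mol from the 2.5 kcal/mol at B3LYP-D3(BJ)/def2-SVP: within that allowance; with nothing added the two barriers lie 9.8 kcal/mol apart; this step is itself among the 435 steps counted. Oxidised sulfur needs a larger basis than def2-SVP. This step's barrier is better taken from ωB97M-V/def2-TZVP, which on the same geometries gives 14.4 kcal/mol.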